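What does this step build, and what should I allow for on its barrier?

Let us begin with the groups at the reacting atoms, which can be read straight off the reaction as drawn: `[CH:7]#[N+:9][CH2-:8].C[C:4]#[C:5]c1cc(F)cc(F)c1>>C[C:4]1=[C:5](c2cc(F)cc(F)c2)[CH2:8][N:9]=[CH:7]1`. The step drawn here, read from left to right, is a 1,3-dipolar cycloaddition of a nitrile ylide to an alkyne. In the ylide, C7 carries one hydrogen and is triple-bonded to N9, the atom with the formal positive charge. N9 is also bonded to C8, a methylene end with the formal negative charge. In the alkyne, C4 carries a methyl group and C5 carries a phenyl ring with two fluorine atoms, each meta to the ring carbon bonded to C5. Two bonds form: C7-C4 joins the hydrogen-bearing end of the ylide to the methyl-bearing alkyne carbon, and C8-C5 joins the methylene end to the aryl-bearing alkyne carbon. New in the product is a five-membered ring of C4, C5, C8, N9 and C7, with C4 double-bonded to C5 and N9 double-bonded to C7. C8 is now a ring methylene between C5 and N9, and the formal charges are gone.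

Barriers from the complex of the two partners, in electronic energy, in the gas phase, on geometries optimised at B3LYP-D3(BJ)/def2-SVP. Between M06-2X/def2-TZVP and ωB97M-V/def2-TZVP this step's barrier moves by +0.1 kcal/mol: from 13.2 kcal/mol to 13.3 kcal/mol. That move has a median of -0.2 kcal/mol in its class (42 steps computed alike) and runs from -0.5 kcal/mol to +0.3 kcal/mol in eight of ten: this step lies inside that span. The class's median move is small, -0.2 kcal/mol, so it is the allowance that counts; for a next step computed alike expect the barrier at ωB97M-V/def2-TZVP within 0.5 kcal/mol of its barrier at M06-2X/def2-TZVP plus the class's median: it held in eight of ten or more of these steps. With nothing added this step's barriers at M06-2X/def2-TZVP and at ωB97M-V/def2-TZVP lie 0.1 kcal/mol apart; with the median added the sum reads 13.0 kcal/mol and misses by 0.3 kcal/mol: within the allowance; for this one step adding the median widens the miss. This step belongs to the 42 steps counted.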